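A: Start with the reactant as drawn, `[H]/N=[C:3](/[O:6][CH2:5][NH2:4])[CH:8]=C`. C3 is an imidate carbon: it is double-bonded to a nitrogen that bears one hydrogen, single-bonded to O6, and single-bonded to the vinyl carbon C8. O6 leads on to C5, a methylene carbon that carries H5 and the amino nitrogen N4.

B: And the products?

A: Three fragments: `[NH2+:4]=[CH-:5]`, `N=[C:3]=[O:6]` and `C=[CH2:8]`. To get there, C5-O6 breaks and C3-C8 breaks. H5 changes its place as well: C5-H5 breaks and C8-H5 forms. That makes three bonds that break and one that forms.

B: So C5 gives up both its oxygen and one hydrogen, and is drawn with a negative formal charge next to a positive N4. Which atoms make up the reacting ring?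

A: At the saddle point the reacting atoms form a ring of five: C3, O6, C5, H5 and C8. In the drawn structures C3-O6 rises to a double bond, and so does C5-N4.

B: Then the open questions. How high is the barrier of such a fragmentation? How much does that number move when the level is changed while the structures stay as they are?

A: The convention comes ahead of any energy: barriers are counted from the minimum at the reactant end of the path; unless something else is named they are given in electronic energy, in the gas phase, at B3LYP-D3(BJ)/def2-SVP.

B: Good. Now the barriers, level by level.

A: For this saddle point, with the saddle point and the minima on both sides kept as optimised at B3LYP-D3(BJ)/def2-SVP, the barrier in electronic energy above the minimum at the reactant end of the path in the gas phase comes to 90.5 kcal/mol at B3LYP-D3(BJ)/def2-SVP, 90.9 kcal/mol at B3LYP/def2-SVP, 98.6 kcal/mol at M06-2X/def2-TZVP and 96.3 kcal/mol at ωB97M-V/def2-TZVP.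

B: And the energy of the three fragments against the reactant, in the same order of levels?

A: At the geometry's own level the path ends with a 53.8 kcal/mol reaction energy in electronic energy between the minima at the two ends of the path at B3LYP-D3(BJ)/def2-SVP in the gas phase. The next level returns a 52.2 kcal/mol reaction energy in electronic energy between the minima at the two ends of the path at B3LYP/def2-SVP//B3LYP-D3(BJ)/def2-SVP in the gas phase. Then comes a 55.7 kcal/mol reaction energy in electronic energy between the minima at the two ends of the path at M06-2X/def2-TZVP//B3LYP-D3(BJ)/def2-SVP in the gas phase. The fourth level has a 52.9 kcal/mol reaction energy in electronic energy between the minima at the two ends of the path at ωB97M-V/def2-TZVP//B3LYP-D3(BJ)/def2-SVP in the gas phase.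

B: Back to the barrier, then. What are its shifts against the geometry's own level?

A: Taking the levels in turn, in electronic energy in the gas phase, the change from B3LYP-D3(BJ)/def2-SVP to B3LYP/def2-SVP//B3LYP-D3(BJ)/def2-SVP moves the barrier, counted from the minimum at the reactant end of the path, by 0.4 kcal/mol, which counts as about the same.

B: The next one?

A: There, in electronic energy in the gas phase, the change from B3LYP-D3(BJ)/def2-SVP to M06-2X/def2-TZVP//B3LYP-D3(BJ)/def2-SVP raises the barrier, counted from the minimum at the reactant end of the path, by 8.1 kcal/mol.

B: And the remaining level?

A: For that one, in electronic energy in the gas phase, the change from B3LYP-D3(BJ)/def2-SVP to ωB97M-V/def2-TZVP//B3LYP-D3(BJ)/def2-SVP raises the barrier, counted from the minimum at the reactant end of the path, by 5.8 kcal/mol.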